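One starting structure, `Clc1ccc(/[CH:7]=[CH:6]\[CH2:1][O:8][CH:3]=[CH2:2])cc1`, can rearrange by two paths that change the same bonds and differ in the shape of the ring of reacting atoms. The molecule is an ether. On one side of O8 stands the vinyl group C3 and C2; on the other side stands the methylene carbon C1, which is joined to C6, and C6 is joined by a double bond to C7, the carbon that carries the chlorophenyl ring. The chain from C2 through C3, O8, C1 and C6 to C7 counts six atoms, and its two ends, C2 and C7, are both alkene carbons. When these ends meet, C2-C7 forms and O8-C1 breaks. In the same step C3-O8 rises to a double bond and C1-C6 rises to a double bond, while C2-C3 drops to a single bond and C6-C7 drops to a single bond. The product is an aldehyde with a terminal vinyl group, and C7 has become a stereocentre.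

At the transition state the reacting atoms form a ring of six atoms, and this ring is either a chair or a boat. The chair path is `Clc1ccc(/[CH:7]=[CH:6]\[CH2:1][O:8][CH:3]=[CH2:2])cc1>>Clc1ccc([C@@H:7]([CH2:2][CH:3]=[O:8])[CH:6]=[CH2:1])cc1` and ends at `[CH2:1]=[CH:6][C@H:7]([CH2:2][CH:3]=[O:8])c1ccc(Cl)cc1`. The boat path ends at `[CH2:1]=[CH:6][C@@H:7]([CH2:2][CH:3]=[O:8])c1ccc(Cl)cc1`, which is drawn as the mirror image of the chair product; the hand drawn is arbitrary, since the ether is achiral and each path gives both enantiomers. Three questions are open. How long are the forming and the breaking bond at each saddle point? Which of the two has come further? How high is each barrier?

The lengths come before anything else. The optimised chair structure has 2.42 Å for C2-C7 and 1.98 Å for O8-C1 at the chair transition state. Its rival has 2.50 Å for C2-C7 and 2.04 Å for O8-C1 at the boat transition state. Set side by side for the new bond, C2-C7 at the boat transition state, 2.50 Å, is longer than that bond at the chair transition state, 2.42 Å. For the ether bond, O8-C1 at the chair transition state, 1.98 Å, is shorter than that bond at the boat transition state, 2.04 Å.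

A length alone does not say how much of its change a bond has made; bond orders do that, and by bond order is meant the Wiberg bond order in the IAO basis, at B3LYP-D3(BJ)/def2-SVP. In the chair geometry, at the chair transition state, O8-C1 is further along than C2-C7. In the other geometry, at the boat transition state, O8-C1 is further along than C2-C7. As for the place of the saddle point along the way from reactant to product, the transition state is central in both paths. On the measure of progress, the two paths are about the same in the share of its change in bond order that C2-C7 has made and the share of its change in bond order that O8-C1 has made, all at the transition state.

Now the energies can be taken up, and a convention is needed for them: unless something else is named, an energy here is an electronic energy at ωB97M-V/def2-TZVP on geometries from B3LYP-D3(BJ)/def2-SVP in the gas phase, and a barrier is counted from the reactant at its lowest located minimum. The two products, as drawn, are mirror images of one another at C7 and carry the same groups. What does each path release? The calculation finds that the reaction energy in electronic energy between the separate, relaxed molecules of the two sides at ωB97M-V/def2-TZVP//B3LYP-D3(BJ)/def2-SVP in the gas phase on the chair path, -15.6 kcal/mol, and that on the boat path, -15.6 kcal/mol, are about the same. The heights of the two saddle points remain. In the computed energies, from the chair path to the boat path the barrier in electronic energy above the reactant at its lowest located minimum at ωB97M-V/def2-TZVP//B3LYP-D3(BJ)/def2-SVP in the gas phase goes up by 4.6 kcal/mol, from 36.2 kcal/mol to 40.8 kcal/mol. By this measure the chair path is favoured over the boat path, of the paths computed. The two heights can also be read with the method that gave the geometries: the barrier in electronic energy above the reactant at its lowest located minimum at B3LYP-D3(BJ)/def2-SVP in the gas phase on the chair path, 30.5 kcal/mol, is lower than that on the boat path, 33.9 kcal/mol.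

Which carbon-carbon distance at the transition state goes with the lower barrier? In this pair the lower barrier in electronic energy above the reactant at its lowest located minimum at ωB97M-V/def2-TZVP//B3LYP-D3(BJ)/def2-SVP in the gas phase goes with the shorter C2-C7 distance at the transition state.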